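`C[CH:4]=[CH2:9].C1CCC([C:10](=[O:3])[O:1][OH:2])C1`

The alkene carbon C4 carries a methyl group and C9 is a methylene end. The carbonyl carbon C10 carries a cyclopentyl group, the doubly bonded O3 and the peroxy chain O1-O2-H2. The step as drawn is `C[CH:4]=[CH2:9].C1CCC([C:10](=[O:3])[O:1][OH:2])C1>>C[C@@H:4]1[CH2:9][O:2]1.C1CCC([C:10]([OH:3])=[O:1])C1`. The step drawn here, read from left to right, is an epoxidation of an alkene by a peracid (the Prilezhaev reaction). The drawing shows C9-O2, C4-O2 and H2-O3 forming, while O2-H2 and O2-O1 break.

The forecaster reasoned that the methyl group on C4 should make the alkene more electron rich and lower the barrier somewhat. It judged that the cyclopentyl group would act as a simple alkyl group. The forecaster expected an ordinary aliphatic peracid with a monosubstituted alkene to set the height of the barrier. For the energy of the whole step, the forecaster reasoned that the O2-O1 bond and the alkene pi bond would be traded for two strong carbon-oxygen bonds. It thought that the three-membered ring would take back part of the gain. It still expected the step to be strongly downhill.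

What follows is electronic energy at ωB97M-V/def2-TZVP on geometries from B3LYP-D3(BJ)/def2-SVP in the gas phase, with each barrier counted from the separated molecules, wherever nothing else is named. The climb to the saddle point comes to a barrier of 24.4 kcal/mol in electronic energy above the separated molecules at ωB97M-V/def2-TZVP//B3LYP-D3(BJ)/def2-SVP in the gas phase. The blind forecast of 17.0 kcal/mol for the barrier in electronic energy above the separated molecules at ωB97M-V/def2-TZVP//B3LYP-D3(BJ)/def2-SVP in the gas phase proved 7.4 kcal/mol too low.

The same saddle point can be quoted in other kinds of energy. The series begins with a barrier of 24.4 kcal/mol in electronic energy with zero-point energy above the separated molecules at ωB97M-V/def2-TZVP//B3LYP-D3(BJ)/def2-SVP in the gas phase. Next comes a barrier of 24.3 kcal/mol in enthalpy above the separated molecules at ωB97M-V/def2-TZVP//B3LYP-D3(BJ)/def2-SVP in the gas phase. Then the calculation has a barrier of 35.2 kcal/mol in free energy (harmonic, 1 atm) above the separated molecules at ωB97M-V/def2-TZVP//B3LYP-D3(BJ)/def2-SVP in the gas phase. The treatment of low modes after Grimme places each vibration's entropy between that of a harmonic oscillator and that of a free rotor, closer to the rotor the softer the vibration, while zero-point energy and enthalpy stay harmonic. That treatment gives a barrier of 36.4 kcal/mol in free energy (low modes after Grimme, 1 atm) above the separated molecules at ωB97M-V/def2-TZVP//B3LYP-D3(BJ)/def2-SVP in the gas phase. The change of standard state brings a barrier of 33.3 kcal/mol in free energy (harmonic, 1 M) above the separated molecules at ωB97M-V/def2-TZVP//B3LYP-D3(BJ)/def2-SVP in the gas phase, and with the low-mode treatment a barrier of 34.5 kcal/mol in free energy (low modes after Grimme, 1 M) above the separated molecules at ωB97M-V/def2-TZVP//B3LYP-D3(BJ)/def2-SVP in the gas phase.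

The count can also begin at the complex that the two partners form. From that zero the calculation has a barrier of 28.6 kcal/mol in electronic energy above the complex of the two partners at ωB97M-V/def2-TZVP//B3LYP-D3(BJ)/def2-SVP in the gas phase. Free energy brings a barrier of 29.6 kcal/mol in free energy (harmonic, 1 atm) above the complex of the two partners at ωB97M-V/def2-TZVP//B3LYP-D3(BJ)/def2-SVP in the gas phase, and the low-mode treatment gives a barrier of 29.0 kcal/mol in free energy (low modes after Grimme, 1 atm) above the complex of the two partners at ωB97M-V/def2-TZVP//B3LYP-D3(BJ)/def2-SVP in the gas phase. Counted from the complex of the two partners the barrier in electronic energy at B3LYP-D3(BJ)/def2-SVP in the gas phase is 6.2 kcal/mol higher than counted from the separated molecules. One caution: in a basis of this size each partner borrows the other's basis functions once the two are close, which lowers the complex and the transition state by a few kcal/mol against the separated molecules (basis-set superposition).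

The step delivers a -53.3 kcal/mol reaction energy in electronic energy between the minima at the two ends of the path at ωB97M-V/def2-TZVP//B3LYP-D3(BJ)/def2-SVP in the gas phase. The same minima give a -53.6 kcal/mol reaction energy in electronic energy between the minima at the two ends of the path at B3LYP-D3(BJ)/def2-SVP in the gas phase. The separated molecules give a -49.3 kcal/mol reaction energy in electronic energy between the separate, relaxed molecules of the two sides at ωB97M-V/def2-TZVP//B3LYP-D3(BJ)/def2-SVP in the gas phase. The blind forecast of -58.0 kcal/mol for the reaction energy in electronic energy between the separate, relaxed molecules of the two sides at ωB97M-V/def2-TZVP//B3LYP-D3(BJ)/def2-SVP in the gas phase proved 8.7 kcal/mol too low.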